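We begin with what the forecaster could see. It had the two structures, the bonds that change, the level and the medium. It had no number from the calculation: no energy, no length, no charge. We put the same thing on the board: `CC[C:3](=O)[O:1]/[CH:5]=[N:6]/c1ccc(Br)cc1>>CC[C:3](=O)[N:6](c1ccc(Br)cc1)[CH:5]=[O:1]`.

As drawn, from left to right, this step is a Mumm rearrangement.

Let us read the left side slowly. The propanoyl group hangs on O1 through its carbonyl carbon C3. O1 is joined to C5, C5 carries one hydrogen, and C5 has a double bond to N6. N6 bears the para-bromophenyl ring. On the right side C3 is bonded to N6, N6 keeps its ring, and C5 is now a formyl carbon with O1 as its carbonyl oxygen. So N6-C3 forms and O1-C3 breaks. C5-O1 rises to a double bond, and C5-N6 drops to a single bond. The atoms in this bookkeeping are O1, C5, N6 and C3, and the ethyl end stays as drawn.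

Now the forecaster's reasoning. The forecaster pictured a single concerted shift across those atoms. N6 would attack C3 while O1-C3 would stretch and break. The forecaster reasoned that the trans aryl ring would leave the nitrogen lone pair within reach of C3. It assumed that no prior isomerisation would be needed. The forecaster judged that the para-bromo ring should weaken N6 slightly as a nucleophile. It expected the ethyl group to add nothing of note. It thought the barrier would be set mainly by the demands of the cyclic array and by the need to pyramidalise C3. It thought the well-placed nitrogen would ease that cost somewhat. The forecaster reasoned that the cyclic array would force both partial bonds to be long and comparable. It expected N6-C3 to be the longer of the two. It expected O1-C3 to be clearly stretched past a normal ester linkage. The forecaster concluded that the transition state would be central.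

Now we go to the calculation. It locates a saddle point with a single imaginary frequency of 330i cm-1. N6-C3 makes up 37% of the stretching of the two forming and breaking bonds in the imaginary mode, and O1-C3 makes up 63% of the stretching of the two forming and breaking bonds in the imaginary mode.

How high is this pass? One convention goes on the board here: unless the sentence names something else, read every energy as free energy (harmonic, 1 atm) at ωB97M-V/def2-TZVP on geometries from B3LYP-D3(BJ)/def2-SVP in the gas phase and every barrier as measured from the minimum at the reactant end of the path. The calculation gives a barrier of 20.0 kcal/mol at ωB97M-V/def2-TZVP//B3LYP-D3(BJ)/def2-SVP in the gas phase, in free energy (harmonic, 1 atm), above the minimum at the reactant end of the path. The blind forecast of 27.0 kcal/mol for the barrier in free energy (harmonic, 1 atm) above the minimum at the reactant end of the path at ωB97M-V/def2-TZVP//B3LYP-D3(BJ)/def2-SVP in the gas phase turned out 7.0 kcal/mol too high. To complete the energy column we write a -13.3 kcal/mol reaction energy at ωB97M-V/def2-TZVP//B3LYP-D3(BJ)/def2-SVP in the gas phase, in free energy (harmonic, 1 atm), between the minima at the two ends of the path.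

Let us go to the distances, taking the bond that has to go. The ester linkage opens with O1-C3 measuring 1.41 Å at the reactant end of the path. Then comes O1-C3 measuring 1.84 Å at the transition state. The forecast of 1.76 Å for O1-C3 turned out 0.08 Å too short, which counts as a hit. Concerning the bond that is being made, the optimised structure has N6-C3 measuring 1.94 Å. The forecast of 1.92 Å for N6-C3 turned out 0.02 Å too short, which counts as a hit. The path ends with N6-C3 measuring 1.43 Å at the product end of the path.

Next we want the electrons on the board. For this part, charges are IAO charges and bond orders are Wiberg bond orders in the IAO basis, at B3LYP-D3(BJ)/def2-SVP. The charges come in pairs, and the oxygen pair is O1 with a charge of -0.32 e at the reactant end of the path beside O1 with a charge of -0.42 e at the transition state. The nitrogen pair is N6 with a charge of -0.32 e at the reactant end of the path beside N6 with a charge of -0.29 e at the transition state. The acyl carbon gives C3 with a charge of 0.53 e at the reactant end of the path beside C3 with a charge of 0.50 e at the transition state.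

What do the bonds look like in this scheme? The pair at C3 shows an N6-C3 bond order of 0.39 and an O1-C3 bond order of 0.41. The pair at C5 shows a C5-O1 bond order of 1.39 and a C5-N6 bond order of 1.51.

How far has each bond come? N6-C3 has made 37% of its change in bond order, and O1-C3 has made 55% of its change in bond order. The two forming and breaking bonds have made 46% of their change in bond order on average. As for the look of the transition state, the blind forecast that the transition state would be central holds: the saddle point is central.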